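Let us take this case as a forecaster met it. What could the forecaster see? The drawn structures, the list of bonds that change, and the question asked. What could it not see? Any number of the calculation. The starting material is `COC(=O)CC[S@](C)=O`, and with labels on the reacting atoms the step reads `COC(=O)[CH2:4][CH2:8][S@:6](C)=[O:1]>>COC(=O)[CH:4]=[CH2:8].C[S:6][OH:1]`.

Read the drawing with me. C4 carries the ester group and the hydrogen H4. C4 is joined to C8, C8 to S6, and S6 bears O1 and a methyl group. In the step H4-O1 forms, H4-C4 breaks and C8-S6 breaks. C4-C8 rises to a double bond, and S6-O1 drops to a single bond. How many atoms take part in the ring of the transition state? Five: C4, H4, O1, S6 and C8. Two molecules leave, `C=CC(=O)OC` and `CSO`.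

Now the forecast. The forecaster pictured O1 reaching back to take H4 while the carbon-sulfur bond stretches. It reasoned that no charged intermediate would be involved. The forecaster argued that the ester group on C4 should make H4 more acidic. It thought that the negative charge building on C4 would spread into the carbonyl group. It expected the ester group to stabilize the developing double bond as well. The forecaster concluded that both effects should bring the barrier below that of a sulfoxide lacking such a group. It held that the climb would still cost something, since a carbon-sulfur bond has to be broken. On the geometry, the forecaster expected the hydrogen to be about midway on its passage to O1. It expected the bond to sulfur to be only partly stretched at that point. The forecaster judged that such a transition state should count as central.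

What does the calculation give for the geometry? Begin where the path begins: there you find an H4-C4 distance of 1.11 Å at the reactant end of the path and a C8-S6 distance of 1.89 Å. At the saddle point the calculation gives lengths of 1.20 Å for H4-O1 and 1.44 Å for H4-C4 and 2.16 Å for C8-S6 at the transition state. Where does the hydrogen end up? The calculation gives an H4-O1 distance of 0.98 Å at the product end of the path.

Lengths are one way of looking, bond orders another. A word on definitions: the bond orders are of Wiberg's kind, in the IAO basis and the charges are IAO charges, at B3LYP-D3(BJ)/def2-SVP. The calculation then gives H4-O1 with a bond order of 0.48 at the transition state and H4-C4 with a bond order of 0.38. For the bond to sulfur, the bond order of H4-C4 at the transition state, 0.38, is smaller than that of C8-S6, 0.59. Between the two carbons the calculation gives C4-C8 with a bond order of 1.26 at the transition state. How far has each bond gone? On the hydrogen's two bonds, H4-O1 stands at 56% of its change in bond order, and H4-C4 stands at 58% of its change in bond order. For the third, C8-S6 stands at 30% of its change in bond order. As an average, the three forming and breaking bonds have made 48% of their change in bond order on average. As for the shape of the path, the path has a single stage.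

You may ask about the charge on C4, which the forecaster had in mind. The calculation gives -0.31 e on C4 at the reactant end of the path and then -0.37 e on C4 at the transition state. For the hydrogen in flight it gives 0.26 e on H4.

Now the energies, and a convention for them: energies are given in electronic energy at ωB97X-D/def2-TZVP//B3LYP-D3(BJ)/def2-SVP in the gas phase, unless something else is named, and a barrier is counted from the minimum at the reactant end of the path. How high is the climb? The calculation gives a barrier of 25.8 kcal/mol in electronic energy above the minimum at the reactant end of the path at ωB97X-D/def2-TZVP//B3LYP-D3(BJ)/def2-SVP in the gas phase. And across the whole step it gives a reaction energy of 14.8 kcal/mol in electronic energy between the minima at the two ends of the path at ωB97X-D/def2-TZVP//B3LYP-D3(BJ)/def2-SVP in the gas phase.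

That leaves the guesses, one by one. On the energy: the blind forecast of 27.0 kcal/mol for the barrier in electronic energy above the minimum at the reactant end of the path at ωB97X-D/def2-TZVP//B3LYP-D3(BJ)/def2-SVP in the gas phase came out 1.2 kcal/mol too high, which counts as a hit. On the bond from carbon to hydrogen: the blind forecast of 1.35 Å for H4-C4 at the transition state came out 0.09 Å too short, which counts as a hit. On the bond from carbon to sulfur: the forecast of 2.25 Å for C8-S6 came out 0.09 Å too long, which counts as a hit. On the place of the saddle point along the path: the blind forecast that the transition state would be central holds: the transition state is central.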